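The formyl member: `C[C:1]#[N+:5][CH2-:7].C[C:4](C=O)=[CH2:2]>>C[C:1]1=[N:5][CH2:7][CH2:2][C@:4]1(C)C=O`

The methylsulfonyl member: `C[C:1]#[N+:5][CH2-:7].CS(=O)(=O)[C:4](C)=[CH2:2]>>CS(=O)(=O)[C@:4]1(C)[C:1](C)=[N:5][CH2:7][CH2:2]1`

The pair shown is made of two reactions of a single class: each time, from left to right as drawn, a 1,3-dipolar cycloaddition of a nitrile ylide to an alkene.

Same in both: the left-hand side holds the nitrile ylide, with a methyl group on C1, C1 triple-bonded to N5, and N5 joined to the methylene end C7. N5 carries the formal positive charge, C7 the formal negative one. Its partner each time is an alkene whose double bond runs from C4 to the terminal methylene carbon C2, with a methyl group on C4. The right-hand side is each time one neutral molecule, built on a five-membered ring of C1, N5, C7, C2 and C4. Two new bonds form, C1-C4 and C7-C2, and these close the ring. No bond is gone outright: C4-C2 drops to a single bond, and the carbon-nitrogen triple bond of the ylide stands as a double bond in the ring. The formal charges are gone. One group is changed: the formyl member has a formyl group on C4, the methylsulfonyl member a methylsulfonyl group, bound to C4 through sulfur. On both sides of each reaction, that group sits directly on C4, an atom whose bonds change.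

What is compared throughout is the reaction energy at B3LYP-D3(BJ)/def2-SVP in the gas phase; lower means further towards the negative; at 1.0 kcal/mol or less apart, two reaction energies are too close to call; one definition serves both members: right-hand side less left-hand side, taken between the separate, relaxed molecules of the two sides; neither kind of energy has structures of its own: structures and harmonic frequencies are those of B3LYP-D3(BJ)/def2-SVP; the zero-point-corrected energy of a molecule is its electronic energy together with what its harmonic vibrations hold at absolute zero.

In electronic energy the formyl member shows a reaction energy of -66.6 kcal/mol, the methylsulfonyl member one of -76.8 kcal/mol; the difference comes to 10.2 kcal/mol, and the lower value belongs to the methylsulfonyl member.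

In the zero-point-corrected energy the reaction energy of the formyl member is -61.0 kcal/mol and that of the methylsulfonyl member -70.7 kcal/mol; the methylsulfonyl member's reaction energy is the lower of the two, by 9.7 kcal/mol.

Run the methylsulfonyl member's reaction forwards and the formyl member's backwards, on paper: the energy of that exchange is the methylsulfonyl member's reaction energy less the formyl member's.

The step from electronic energy to the zero-point-corrected energy changes the reaction energy of the formyl member by +5.6 kcal/mol and that of the methylsulfonyl member by +6.1 kcal/mol; the difference between the two changes by 0.5 kcal/mol, from -10.2 kcal/mol to -9.7 kcal/mol.

In this class, where 328 pairs of 315 reactions are counted, one reaction energy shifts by 6.1 kcal/mol and a pair's difference by 0.2 kcal/mol (median sizes); in eight pairs out of ten the difference changes by 0.4 kcal/mol at most; of 225 pairs with a lower member in electronic energy, that member is still the lower in the zero-point-corrected energy in 219, the other one in none, and the call is too close in 6; the pairs counted for the class include this pair.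

For a pair of the class that was not counted, the difference in electronic energy serves as the estimate in the zero-point-corrected energy, to within 0.4 kcal/mol eight times out of ten; the ranking is kept in 219 of 225 ranked pairs; for a single reaction energy the median shift is 6.1 kcal/mol: at least twice a difference's 0.2 kcal/mol; the counts compare one setting with the other and give no verdict on the harmonic treatment.

This pair's own difference changes by 0.5 kcal/mol between the two settings, outside the rule's 0.4 kcal/mol; in electronic energy as in the zero-point-corrected energy, the lower reaction energy belongs to the methylsulfonyl member.

How often such an estimate holds was counted on some computed cases of the class; for further cases it may hold less often.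

On the same geometries the more reliable ωB97M-V/def2-TZVP gives electronic reaction energies of -73.8 kcal/mol for the formyl member and -80.1 kcal/mol for the methylsulfonyl member.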